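Student: How high is the barrier when the methyl group of `Cc1occc1N` moves to the neighbouring ring carbon, and what does the transition state look like?

Tutor: Let us begin with somebody who saw only the drawn structures. The forecaster thought at once of a shift of the methyl group from one ring carbon to its neighbour. The drawing supports the bookkeeping. In `N[c:1]1cc[o:5][c:7]1[CH3:6]` the methyl carbon C6 sits on C7, the ring carbon next to O5, and the amino group sits on C1. In `N[C@:1]1([CH3:6])C=C[O+:5]=[C-:7]1` the methyl carbon is attached to C1, which now carries four substituents. C7 is drawn with a negative formal charge and O5 with a positive one. C6-C1 forms and C6-C7 breaks, and C6, C1 and C7 make up a ring of three atoms at the transition state.

The forecaster reasoned that the migration would cost the furan its special ring stabilisation. It reasoned that C7 would be left as a carbene-like centre supported only by the neighbouring oxygen. The forecaster judged that the amino group could help somewhat at C1, but it thought that this help could not make up for the two losses. The product was therefore expected to lie high above the reactant, and the barrier was expected to lie above that again. The forecaster concluded that a transition state on such a climb should look like the product. The bridging methyl carbon was expected to hold two stretched partial bonds, and the new one was expected to be the tighter of the two.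

Now to the calculation. On geometry, it places C6-C1 at 1.85 Å and C6-C7 at 1.98 Å at the transition state. For reference, the path starts with C6-C7 at 1.49 Å at the reactant end of the path and finishes with C6-C1 at 1.54 Å at the product end of the path. A word on definitions: by bond order is meant the Wiberg bond order in the IAO basis, by charge the IAO charge, at B3LYP-D3(BJ)/def2-SVP. With that settled, the calculation finds that the two forming and breaking bonds have made 60% of their change in bond order on average at the transition state, and it gives a synchronicity of 0.96 at the transition state. As for the course of the path, the path has a single stage.

The energies need a convention too: energies are given in electronic energy at ωB97M-V/def2-TZVP//B3LYP-D3(BJ)/def2-SVP in the gas phase, unless something else is named, and a barrier is counted from the minimum at the reactant end of the path. The calculation gives a reaction energy of 62.9 kcal/mol in electronic energy between the minima at the two ends of the path at ωB97M-V/def2-TZVP//B3LYP-D3(BJ)/def2-SVP in the gas phase. For the climb itself it gives a barrier of 76.3 kcal/mol in electronic energy above the minimum at the reactant end of the path at ωB97M-V/def2-TZVP//B3LYP-D3(BJ)/def2-SVP in the gas phase.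

That leaves the guesses, one at a time. On the height of the climb, the blind forecast of 62.0 kcal/mol for the barrier in electronic energy above the minimum at the reactant end of the path at ωB97M-V/def2-TZVP//B3LYP-D3(BJ)/def2-SVP in the gas phase came out 14.3 kcal/mol too low. On the forming bond, the blind forecast of 1.80 Å for C6-C1 at the transition state came out 0.05 Å too short, which counts as a hit. On the breaking bond, the forecast of 1.95 Å for C6-C7 came out 0.03 Å too short, which counts as a hit. On where the saddle point stands along the path, the blind forecast that the transition state would be late does not hold: this is a central transition state.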